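Which groups sit on the reacting atoms, as drawn in `FC(F)(F)c1ccc([C:2]#[CH:1])cc1.C[S:9][OH:8]>>C[S@:9](/[CH:1]=[CH:2]/c1ccc(C(F)(F)F)cc1)=[O:8]`? The step drawn here, read from left to right, is a syn addition of a sulfenic acid to an alkyne over five centres, giving the vinyl sulfoxide.

What does the alkyne bring? In `FC(F)(F)c1ccc([C:2]#[CH:1])cc1`, C1 is the terminal carbon of the triple bond and carries one hydrogen. C2 carries a benzene ring, and the trifluoromethyl group stands on that ring at the position opposite C2.

What does the sulfenic acid bring? In `C[S:9][OH:8]`, S9 carries a methyl group and O8, and O8 carries H8.

Which bonds change? Two bonds form and one breaks. C1-S9 forms and joins the sulfur to the terminal carbon of the alkyne. H8 passes from O8 to C2: O8-H8 breaks and C2-H8 forms. C2-C1, a triple bond on the left, drops to a double bond on the right.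

What stands at these atoms in the product? In `C[S@:9](/[CH:1]=[CH:2]/c1ccc(C(F)(F)F)cc1)=[O:8]`, C1 carries S9 beside its hydrogen, and C2 carries the former H8 beside the benzene ring. S9 is drawn with three neighbours, the methyl group, C1 and O8, where the acid has two, and O8 is drawn doubly bonded to S9. Across C1-C2, S9 and H8 stand on the same side, and S9 and the benzene ring stand on opposite sides.

Nothing was optimised in a solvent model: the gas-phase geometries are kept, and the energy in such a model is computed on them as they are; one level serves throughout, B3LYP-D3(BJ)/def2-SVP, and the energies are electronic; a barrier is counted from the separated molecules. For this step a barrier of 9.1 kcal/mol in the gas phase stands beside one of 11.6 kcal/mol in a conductor-like polarizable continuum model of acetonitrile; that makes a shift of +2.5 kcal/mol. In the class as counted, 338 steps, the shift of the barrier has +3.0 kcal/mol as its median and +2.3 kcal/mol to +3.7 kcal/mol as the span of eight in ten; this step belongs to those counted and lies within that span. Turning to a further step of this class, add 3.0 kcal/mol to its barrier in the gas phase to estimate the one in the conductor-like model of acetonitrile, in most cases within 0.7 kcal/mol, the span's greatest distance from the median; the margin speaks of the shift alone and leaves open whether the continuum model is right. With this step's own numbers the rule reads 9.1 kcal/mol plus 3.0 kcal/mol, or 12.1 kcal/mol, beside 11.6 kcal/mol computed in the conductor-like model of acetonitrile, a distance of 0.5 kcal/mol, inside the margin; the barrier in the gas phase, left as it is, lies 2.5 kcal/mol from the value computed in the conductor-like model of acetonitrile.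

How often such an estimate holds was counted on some computed cases of the class; for further cases it may hold less often.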